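What has to be known first is what sits on the reacting atoms, and the drawing settles that: `Clc1cccc([C:1]#[N+:7][O-:5])c1.[CH:9]#[CH:3]>>Clc1cccc(-[c:1]2[n:7][o:5][cH:3][cH:9]2)c1`. C1 carries a phenyl ring with a chlorine in the meta position, and C1 is joined to N7, which is joined to O5. C9 and C3 each carry one hydrogen and no other group. The step drawn here, read from left to right, is a 1,3-dipolar cycloaddition of a nitrile oxide to an alkyne. Which bonds have to form? C1-C9 forms and O5-C3 forms, and these two new bonds close a ring of five atoms.

What could be said about the height of the climb from structures alone? The forecaster reasoned that both new bonds would form in one step. The forecaster argued that bending the linear dipole would be the main cost. It judged that the meta chlorine should lower the barrier only slightly. The two ends of acetylene were expected to add no penalty. As for the energy released, the forecaster expected a large gain from trading pi bonds for new single bonds in a new ring.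

Those are claims, and each needs a number with stated terms. What follows is electronic energy at ωB97M-V/def2-TZVP on geometries from B3LYP-D3(BJ)/def2-SVP in the gas phase, with each barrier counted from the separated molecules, wherever nothing else is named. The calculation arrives at a barrier of 14.3 kcal/mol in electronic energy above the separated molecules at ωB97M-V/def2-TZVP//B3LYP-D3(BJ)/def2-SVP in the gas phase. On the height of this climb, the blind forecast of 11.5 kcal/mol for the barrier in electronic energy above the separated molecules at ωB97M-V/def2-TZVP//B3LYP-D3(BJ)/def2-SVP in the gas phase came out 2.8 kcal/mol too low.

What if the count begins at the complex of the two partners? That start yields a barrier of 18.5 kcal/mol in electronic energy above the complex of the two partners at ωB97M-V/def2-TZVP//B3LYP-D3(BJ)/def2-SVP in the gas phase. How far apart do the two zeros lie? Counted from the complex of the two partners the barrier in electronic energy at B3LYP-D3(BJ)/def2-SVP in the gas phase is 5.8 kcal/mol higher than counted from the separated molecules. One caution: in a basis of this size each partner borrows the other's basis functions once the two are close, which lowers the complex and the transition state by a few kcal/mol against the separated molecules (basis-set superposition).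

A sceptic also asks what happens when only the method changes. On the geometries optimised at B3LYP-D3(BJ)/def2-SVP, the saddle point's and those of the minima on both sides, the barrier in electronic energy above the separated molecules in the gas phase comes to 10.2 kcal/mol at B3LYP-D3(BJ)/def2-SVP, 8.2 kcal/mol at B3LYP-D3(BJ)/6-31G(d), 15.1 kcal/mol at ωB97X-D/6-311+G(d,p) and 14.3 kcal/mol at ωB97M-V/def2-TZVP. How far does each move from the geometry's own level? With B3LYP-D3(BJ)/def2-SVP as the reference, B3LYP-D3(BJ)/6-31G(d)//B3LYP-D3(BJ)/def2-SVP gives a barrier, counted from the separated molecules, that is 2.0 kcal/mol lower, in electronic energy in the gas phase. In the same terms, with B3LYP-D3(BJ)/def2-SVP as the reference, ωB97X-D/6-311+G(d,p)//B3LYP-D3(BJ)/def2-SVP gives a barrier, counted from the separated molecules, that is 4.9 kcal/mol higher, in electronic energy in the gas phase.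

Where does the step lead? The path ends with a reaction energy of -81.7 kcal/mol in electronic energy between the minima at the two ends of the path at ωB97M-V/def2-TZVP//B3LYP-D3(BJ)/def2-SVP in the gas phase. A second level yields a reaction energy of -77.2 kcal/mol in electronic energy between the minima at the two ends of the path at B3LYP-D3(BJ)/def2-SVP in the gas phase. The separate molecules give a reaction energy of -85.9 kcal/mol in electronic energy between the separate, relaxed molecules of the two sides at ωB97M-V/def2-TZVP//B3LYP-D3(BJ)/def2-SVP in the gas phase. The blind forecast of -78.0 kcal/mol for the reaction energy in electronic energy between the separate, relaxed molecules of the two sides at ωB97M-V/def2-TZVP//B3LYP-D3(BJ)/def2-SVP in the gas phase came out 7.9 kcal/mol too high.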